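`C=[CH:1][CH:5]=O.N[CH:3]=[CH2:9]`

Start with the ring of atoms in which the bonds change: at the saddle point, C1, C5, C9 and C3 form a ring of four atoms. What are you looking at before that ring exists? Two separate molecules. In `C=[CH:1][CH:5]=O`, C1 is bonded to C5, and C5 carries the oxygen. In `[CH2:9]=[CH:3]N`, C3 and C9 share a double bond, and C3 carries the amino group.

Which bonds change? C3-C1 forms, C9-C5 forms, C5-C1 breaks, and C3-C9 drops to a single bond. Read the product `C=[CH:1][CH:3](N)[CH2:9][CH:5]=O` along its chain and you meet C1, C3, C9 and C5 in that sequence, so the pair C3 and C9 now stands between the two carbons that were once neighbours.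

Where do the structures come from? The saddle point and the minima on both sides were optimised at B3LYP-D3(BJ)/def2-SVP, and each other level you meet today is a single point on those geometries. Two questions are open. How high is this saddle point above the two molecules, and how far does that number differ from level to level?

Before any energy, the convention: the level is B3LYP-D3(BJ)/def2-SVP in the gas phase and the energies are given in electronic energy, unless something else is named; a barrier is counted from the separated molecules. Now take the other levels one at a time, and ask of each what it does to the barrier. What about the level named B3LYP without its suffix? Going from B3LYP-D3(BJ)/def2-SVP to B3LYP/def2-SVP//B3LYP-D3(BJ)/def2-SVP, in electronic energy in the gas phase, raises the barrier, counted from the separated molecules, by 5.6 kcal/mol. And the next functional on your list? Going from B3LYP-D3(BJ)/def2-SVP to M06-2X/def2-TZVP//B3LYP-D3(BJ)/def2-SVP, in electronic energy in the gas phase, raises the barrier, counted from the separated molecules, by 2.4 kcal/mol. What remains? Going from B3LYP-D3(BJ)/def2-SVP to ωB97M-V/def2-TZVP//B3LYP-D3(BJ)/def2-SVP, in electronic energy in the gas phase, raises the barrier, counted from the separated molecules, by 2.8 kcal/mol.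

You have the shifts, so turn to the barriers themselves. How high is the saddle point at each level? Keeping the structures of the saddle point and of the minima on both sides as B3LYP-D3(BJ)/def2-SVP gave them, the barrier in electronic energy above the separated molecules in the gas phase is 45.6 kcal/mol at B3LYP-D3(BJ)/def2-SVP, 51.2 kcal/mol at B3LYP/def2-SVP, 48.1 kcal/mol at M06-2X/def2-TZVP and 48.4 kcal/mol at ωB97M-V/def2-TZVP.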